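The reactant `CO/[CH:8]=[CH:7]/[CH2:4][CH2:1]/[CH:3]=[CH:9]/C` is an open chain with two double bonds, C8=C7 at one end and C3=C9 at the other, joined through the two methylene carbons C4 and C1. C8 bears a methoxy group and C9 bears a methyl group. In the product `CO[C@H:8]([C@@H:9](C)[CH:3]=[CH2:1])[CH:7]=[CH2:4]` these same two carbons are bonded to each other, and each still carries its own group.

Which bonds must change? C9-C8 forms and C1-C4 breaks. C3-C1 rises to a double bond, and so does C4-C7. C9-C3 drops to a single bond, and C7-C8 drops to a single bond as well. The six reacting atoms C8, C7, C4, C1, C3 and C9 make up a ring of six atoms at the transition state, and its shape is a chair.

What would one expect from the structures alone? The forecaster reasoned that the oxygen on C8 is conjugated with the neighbouring double bond in the reactant and that this conjugation would be gone in the product. It reasoned likewise that the two disubstituted alkenes would give way to monosubstituted ones, so the saddle point might be pushed somewhat toward the product side. The forecaster judged the six-membered chair array to be essentially symmetric all the same, and its guess for the position was central. The forecaster thought that the oxygen at the terminus would support the partial bond at C8 and that the barrier should therefore lie a little under that of an unsubstituted chair. The methyl group on C9 was expected to add only a small cost. The forecaster argued that breaking and making are coupled through the cyclic flow of electrons, so the two bonds should change together. It expected no intermediate and a single stage through one transition state.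

Two conventions come ahead of the numbers. For the energies, the level is B3LYP-D3(BJ)/def2-SVP in the gas phase and the energies are given in electronic energy, unless something else is named; a barrier is counted from the minimum at the reactant end of the path. For the bonds, by bond order is meant the Wiberg bond order in the IAO basis, by charge the IAO charge.

How do the closing contact and the opening bond stand on the way up? In the calculation, at 23% of the stretch of the path in which the bonds change the electronic energy at B3LYP-D3(BJ)/def2-SVP in the gas phase is 24.1 kcal/mol above the minimum at the reactant end of the path, with C9-C8 at 2.39 Å (bond order 0.13), C1-C4 at 1.89 Å (0.78).

How high is the top? The path passes over a barrier in electronic energy above the minimum at the reactant end of the path at B3LYP-D3(BJ)/def2-SVP in the gas phase that comes to 36.2 kcal/mol. A single-point energy on the same geometry yields a barrier in electronic energy above the minimum at the reactant end of the path at ωB97M-V/def2-TZVP//B3LYP-D3(BJ)/def2-SVP in the gas phase that comes to 42.3 kcal/mol. As to the height, the blind forecast of 30.0 kcal/mol for the barrier in electronic energy above the minimum at the reactant end of the path at B3LYP-D3(BJ)/def2-SVP in the gas phase came out 6.2 kcal/mol too low.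

Where on the path does that top lie? The blind forecast that the transition state would be central holds: judged by how far the bond changes have come, the transition state is central.

What do the same two distances look like close to the product end? There, at 98% of the stretch of the path in which the bonds change the electronic energy at B3LYP-D3(BJ)/def2-SVP in the gas phase is 19.7 kcal/mol above the minimum at the reactant end of the path, with C9-C8 at 1.63 Å (bond order 0.89), C1-C4 at 2.67 Å (0.04).

Does the path show any pause between these points? On its shape: the blind forecast that the path would run in one stage holds: along the path the bonds change in one stage.

There remains the sequence of C1-C4 and C9-C8, and here the forecast that the two bonds would change together along the path is left without a verdict here.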